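`C[NH:3][C@@H:6](O)[C:5](N)=[C:2](N)N`

Question: which bonds change in this step, and how does its barrier stand between two kinds of calculation, within its class and for a next step of that class? In the reactant, C6 is a saturated carbon bearing a hydrogen, a hydroxyl group and the nitrogen N3, and N3 in turn bears a methyl group and a hydrogen. C6 is bonded to C5, one end of a carbon-carbon double bond. C5 bears one amino group, and C2, the other end of that double bond, bears two amino groups. The double bond thus carries three amino groups, and C6 stands directly next to it. The reaction as drawn is `C[NH:3][C@@H:6](O)[C:5](N)=[C:2](N)N>>C[NH:3][C:2](N)(N)/[C:5](N)=[CH:6]\O`. By its class are meant the steps of two public data sets, computed anew, that share its pattern of bonds formed, broken and changed in order between the same elements. One molecule goes in and one comes out: the step is an isomerisation, with no partner and no atom gained or lost. The nitrogen N3 changes its carbon: C6-N3 breaks and N3-C2 forms. N3 keeps its methyl group and its hydrogen. C5-C2 drops to a single bond, and C6-C5 rises to a double bond. The hydrogen and the hydroxyl group stay on C6, and the amino groups stay on C5 and C2. At the saddle point, the reacting atoms N3, C6, C5 and C2 form a ring of four atoms. New in the product are the N3-C2 bond and the C6-C5 double bond: C2 is now a saturated carbon bearing three nitrogens, and C6 is an alkene carbon with its hydroxyl group, which makes the product an enol. The geometries come from B3LYP-D3(BJ)/def2-SVP; the barriers, electronic energies in the gas phase, count from the minimum at the reactant end of the path. At M06-2X/def2-TZVP this step's barrier is 68.5 kcal/mol, at ωB97M-V/def2-TZVP 66.1 kcal/mol: a move by -2.4 kcal/mol. Over 181 steps of the class, computed alike, that change has a median of -1.5 kcal/mol; its middle eight tenths run from -2.2 kcal/mol to -0.9 kcal/mol: this step lies under the lower end of that span. Add the class's median to a barrier at M06-2X/def2-TZVP: in eight of ten or more of these steps the sum lay within 0.7 kcal/mol of the barrier at ωB97M-V/def2-TZVP; on a next step of the class allow for as much. This step's own sum, 67.0 kcal/mol, misses its barrier at ωB97M-V/def2-TZVP by 0.9 kcal/mol: more than the allowance; without the median added the miss is 2.4 kcal/mol; this step is one of the 181 steps counted.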